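What happens to this acyl aminimide, and what margin should I keep on the barrier of a further step of its class?

Start with the groups around the reacting atoms in the drawing, `COC(=O)C[CH2:5][C:9](=[O:6])[N-:1][N+:4](C)(C)C>>COC(=O)C[CH2:5][N:1]=[C:9]=[O:6].C[N:4](C)C`. As drawn, from left to right, this step is a Curtius-type rearrangement of an N-acyl aminimide, the carbon group passing from the acyl carbon to nitrogen as the tertiary amine leaves. On the left, C9 is an acyl carbon with a double bond to O6 and single bonds to N1 and C5. C5 is a methylene carbon, and its other neighbour is a second methylene that carries the methyl ester group. N1 bears a formal negative charge and has N4 as its other partner. N4 bears a formal positive charge and three methyl groups. In this step the C5-C9 bond breaks, the N1-N4 bond breaks, and a new bond C5-N1 forms. C9-N1 rises to a double bond. On the right, N1 is bonded to C5 and double-bonded to C9, and C9 is double-bonded to O6. That chain end is an isocyanate group. N4 leaves with its three methyl groups as neutral trimethylamine.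

As its zero a barrier has the reactant at its lowest located minimum; the geometries are those optimised in the gas phase, and a solvent model enters by single-point energies on them; barriers are told in electronic energy, at B3LYP-D3(BJ)/def2-SVP. For this step a barrier of 36.0 kcal/mol in the gas phase stands beside one of 38.7 kcal/mol in a conductor-like polarizable continuum model of toluene, and the shift is +2.7 kcal/mol. Among the steps counted for the class, 33 in all, the median of the shifts is +2.9 kcal/mol, and +2.3 kcal/mol to +3.2 kcal/mol is the span of eight in ten; this step is one of the counted; it lies within that span. For a further step that belongs to this class, add 2.9 kcal/mol to the value in the gas phase, and the result estimates that step's barrier in the conductor-like model of toluene; that estimate has a margin of 0.6 kcal/mol, the farthest that the span runs from its median; what the margin covers is the shift's spread among the counted steps, not a model's error. Taking this step as the case, 36.0 kcal/mol plus 2.9 kcal/mol is 38.9 kcal/mol; the calculation in the conductor-like model of toluene gives 38.7 kcal/mol, and that leaves 0.2 kcal/mol, inside the margin; with nothing added the gap would be 2.7 kcal/mol.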